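`C/[CH:5]=[C:3](O)\[C:7](N)=[CH:8]/N`

Notes to self: the four carbons C5, C3, C7 and C8 are where everything happens, and at the saddle point these reacting atoms form a ring of four atoms. The starting material is the open chain `C/[CH:5]=[C:3](O)\[C:7](N)=[CH:8]/N`. C5 carries the methyl group, C3 the hydroxyl group, C7 one amino group, and C8 the other amino group. As drawn, the chain has double bonds at C3-C5 and at C7-C8, with a single bond C3-C7 in between.

The product is `C[C@@H:5]1[C:3](O)=[C:7](N)[C@H:8]1N`. Reading the two drawings side by side: C8-C5 forms and joins the two chain ends. C3-C5 drops to a single bond. C3-C7 rises to a double bond. C7-C8 drops to a single bond. One bond forms, none breaks, and the product as drawn is a cyclobutene that keeps all four substituents.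

The saddle point and the minima on both sides were optimised at B3LYP-D3(BJ)/def2-SVP. Every other level here is a single point on those structures. Questions to carry along: how high is the barrier at the level of the geometries? What do the other two levels give for it? How much of the number belongs to the dispersion term?

Convention before any number: energies are given in electronic energy at B3LYP-D3(BJ)/def2-SVP in the gas phase, unless something else is named, and a barrier is counted from the minimum at the reactant end of the path.

For the ring closure itself, the calculation finds a 48.7 kcal/mol barrier in electronic energy above the minimum at the reactant end of the path at B3LYP-D3(BJ)/def2-SVP in the gas phase. With the dispersion term left out, the same step has a 48.5 kcal/mol barrier in electronic energy above the minimum at the reactant end of the path at B3LYP/def2-SVP//B3LYP-D3(BJ)/def2-SVP in the gas phase. The third level on these structures yields a 52.7 kcal/mol barrier in electronic energy above the minimum at the reactant end of the path at M06-2X/def2-TZVP//B3LYP-D3(BJ)/def2-SVP in the gas phase.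

Reaction energies, same order of levels. At the level of the geometries the step comes with a reaction energy in electronic energy between the minima at the two ends of the path at B3LYP-D3(BJ)/def2-SVP in the gas phase that comes to 12.6 kcal/mol. Next is a reaction energy in electronic energy between the minima at the two ends of the path at B3LYP/def2-SVP//B3LYP-D3(BJ)/def2-SVP in the gas phase that comes to 11.4 kcal/mol. Then comes a reaction energy in electronic energy between the minima at the two ends of the path at M06-2X/def2-TZVP//B3LYP-D3(BJ)/def2-SVP in the gas phase that comes to 9.7 kcal/mol.

Now the shifts against the level of the geometries. As for the dispersion term, at B3LYP-D3(BJ)/def2-SVP, in electronic energy, the D3(BJ) dispersion term moves the barrier, counted from the minimum at the reactant end of the path, by 0.2 kcal/mol, which counts as about the same. As for the third level, going from B3LYP-D3(BJ)/def2-SVP to M06-2X/def2-TZVP//B3LYP-D3(BJ)/def2-SVP, in electronic energy in the gas phase, raises the barrier, counted from the minimum at the reactant end of the path, by 3.9 kcal/mol.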